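The ring in which the bonds change has five atoms, and `CC/[CH:6]=[N+:8](/C)[CH2-:2].CS[C:9]#[C:3]C>>CC[C@@H:6]1[N:8](C)[CH2:2][C:3](C)=[C:9]1SC` draws it for the methylthio member. C2, N8 and C6 come from one molecule, `CC/[CH:6]=[N+:8](/C)[CH2-:2]`, and C3 and C9 come from the other, `CS[C:9]#[C:3]C`.

Which bonds change as drawn? Two bonds form, C6-C9 and C2-C3, and they close the ring. C6-N8 drops to a single bond. C9-C3, a triple bond in the starting molecule, stands as a double bond in the product, `CC[C@H:6]1[C:9](SC)=[C:3](C)[CH2:2][N:8]1C`. The methylene end C2 carries a negative formal charge and N8 a positive one, and the product carries neither.

What differs from member to member? All four share the first molecule and the methyl group on C3. The one variable is the group on C9, as the other three partners show: `C[C:3]#[C:9]CC`, `C[C:3]#[C:9]C(F)(F)F` and `C[C:3]#[C:9]OC`. That group sits directly on a reacting atom, the carbon that receives C6 in the new ring. By the atom joined to C9, the members fall into three sets: sulfur in the methylthio member, oxygen in the methoxy member, carbon in the ethyl and trifluoromethyl members. Sulfur and oxygen each carry a methyl group. The carbon on C9 bears three fluorine atoms in the trifluoromethyl member, and two hydrogens and a methyl group in the ethyl member.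

How high is the barrier in each member? The setting, unless another is named: electronic energy, ωB97M-V/def2-TZVP//B3LYP-D3(BJ)/def2-SVP, the gas phase, with a barrier measured from the separated molecules. The calculation places the four members, in rising order of the barrier in electronic energy above the separated molecules at ωB97M-V/def2-TZVP//B3LYP-D3(BJ)/def2-SVP in the gas phase: the trifluoromethyl member, -3.0 kcal/mol; the methylthio member, -0.1 kcal/mol; the methoxy member, 3.2 kcal/mol; the ethyl member, 5.0 kcal/mol. Their spread comes to a range of 8.0 kcal/mol between the lowest and the highest value of the barrier in electronic energy above the separated molecules at ωB97M-V/def2-TZVP//B3LYP-D3(BJ)/def2-SVP in the gas phase in the series.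

Does the reaction energy go along with the barrier here? Across the four groups on C9, in rising order of the reaction energy in electronic energy between the separate, relaxed molecules of the two sides at ωB97M-V/def2-TZVP//B3LYP-D3(BJ)/def2-SVP in the gas phase: the methoxy member, -93.3 kcal/mol; the trifluoromethyl member, -90.3 kcal/mol; the methylthio member, -86.7 kcal/mol; the ethyl member, -84.3 kcal/mol.

Among the four members, in four of the six pairs that differ in both, the lower barrier in electronic energy above the separated molecules at ωB97M-V/def2-TZVP//B3LYP-D3(BJ)/def2-SVP in the gas phase goes with the lower reaction energy between the separate, relaxed molecules of the two sides, in the other two with the higher: the two do not go one way together.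

Next come the bond orders at the saddle point. The bond orders are of Wiberg's kind, in the IAO basis, at B3LYP-D3(BJ)/def2-SVP.

Where on the path does the saddle point stand? The transition state is early in all four members.

How far has each new bond come there? Start with the group joined through sulfur: C6-C9 stands at 15% of its change in bond order at the transition state of the methylthio member, and C2-C3 stands at 20% of its change in bond order. At the transition state of the methylthio member, C2-C3 and C6-C9 are about equally far along.

Turning to the ethyl member, C6-C9 stands at 20% of its change in bond order at the transition state of the ethyl member, and C2-C3 stands at 21% of its change in bond order. At the transition state of the ethyl member, C2-C3 and C6-C9 are about equally far along.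

The trifluoromethyl member comes next: C6-C9 stands at 13% of its change in bond order at the transition state of the trifluoromethyl member, and C2-C3 stands at 14% of its change in bond order. At the transition state of the trifluoromethyl member, C2-C3 and C6-C9 are about equally far along.

With oxygen on C9, C6-C9 stands at 19% of its change in bond order at the transition state of the methoxy member, and C2-C3 stands at 15% of its change in bond order.

Does the share of its change that C2-C3 has made go along with the barrier here?

Among the four members, in every pair that differs in both, the lower barrier in electronic energy above the separated molecules at ωB97M-V/def2-TZVP//B3LYP-D3(BJ)/def2-SVP in the gas phase goes with the smaller share of its change in bond order that C2-C3 has made at the transition state; in three further pairs the barrier differs though that share does not.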